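In `CS(=O)(=O)/[CH:6]=[CH:8]/[CH:1]=[CH2:5].C[C:7](C)=[CH:9][N+](=O)[O-]>>CS(=O)(=O)[C@H:6]1[CH:8]=[CH:1][CH2:5][C@H:9]([N+](=O)[O-])[C:7]1(C)C` two bonds have to be made, C5-C9 and C6-C7, and no bond is drawn as breaking outright. The remaining changes lie within the two reacting molecules. C8-C6, C5-C1 and C9-C7 each drop to a single bond, and C1-C8 rises to a double bond. As drawn, from left to right, this step is a Diels-Alder reaction. In the product, C6 bears the methylsulfonyl group, C9 the nitro group and C7 two methyl groups, and the atoms C6, C8, C1, C5, C9 and C7 make up a six-membered ring.

The saddle point and the minima on both sides were optimised at B3LYP-D3(BJ)/def2-SVP. At the saddle point, the reacting atoms form a ring of six atoms, and the arrangement is exo, with the nitro group as the reference group. Every other level discussed here is a single point on those geometries. How high is the barrier at the level of the optimisation, and what does each single point give? By how much does each of those barriers differ from the level of the optimisation?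

What follows is electronic energy at B3LYP-D3(BJ)/def2-SVP in the gas phase, with each barrier counted from the separated molecules, wherever nothing else is named. The level of the optimisation gives the step a barrier that comes to 10.7 kcal/mol in electronic energy above the separated molecules at B3LYP-D3(BJ)/def2-SVP in the gas phase. A single point that keeps the basis set of the optimisation yields a barrier that comes to 9.7 kcal/mol in electronic energy above the separated molecules at PBE0-D3(BJ)/def2-SVP//B3LYP-D3(BJ)/def2-SVP in the gas phase. Next comes a barrier that comes to 27.8 kcal/mol in electronic energy above the separated molecules at B3LYP/6-31G(d)//B3LYP-D3(BJ)/def2-SVP in the gas phase. The remaining two levels share a basis set. One of them gives a barrier that comes to 16.4 kcal/mol in electronic energy above the separated molecules at M06-2X/6-311+G(d,p)//B3LYP-D3(BJ)/def2-SVP in the gas phase. The other gives a barrier that comes to 19.6 kcal/mol in electronic energy above the separated molecules at ωB97X-D/6-311+G(d,p)//B3LYP-D3(BJ)/def2-SVP in the gas phase.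

The reaction energies are taken in the same order of levels. The calculation begins with a -48.6 kcal/mol reaction energy in electronic energy between the separate, relaxed molecules of the two sides at B3LYP-D3(BJ)/def2-SVP in the gas phase. The single point with the basis set of the optimisation yields a -57.4 kcal/mol reaction energy in electronic energy between the separate, relaxed molecules of the two sides at PBE0-D3(BJ)/def2-SVP//B3LYP-D3(BJ)/def2-SVP in the gas phase. Then comes a -29.7 kcal/mol reaction energy in electronic energy between the separate, relaxed molecules of the two sides at B3LYP/6-31G(d)//B3LYP-D3(BJ)/def2-SVP in the gas phase. The pair of levels sharing a basis set follows, the first with a -49.5 kcal/mol reaction energy in electronic energy between the separate, relaxed molecules of the two sides at M06-2X/6-311+G(d,p)//B3LYP-D3(BJ)/def2-SVP in the gas phase. The second yields a -48.4 kcal/mol reaction energy in electronic energy between the separate, relaxed molecules of the two sides at ωB97X-D/6-311+G(d,p)//B3LYP-D3(BJ)/def2-SVP in the gas phase.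

That leaves the distance between each barrier and the level of the optimisation, again in the same order. Going from B3LYP-D3(BJ)/def2-SVP to B3LYP/6-31G(d)//B3LYP-D3(BJ)/def2-SVP, in electronic energy in the gas phase, raises the barrier, counted from the separated molecules, by 17.1 kcal/mol. For the first of the pair, going from B3LYP-D3(BJ)/def2-SVP to M06-2X/6-311+G(d,p)//B3LYP-D3(BJ)/def2-SVP, in electronic energy in the gas phase, raises the barrier, counted from the separated molecules, by 5.7 kcal/mol. For the second, going from B3LYP-D3(BJ)/def2-SVP to ωB97X-D/6-311+G(d,p)//B3LYP-D3(BJ)/def2-SVP, in electronic energy in the gas phase, raises the barrier, counted from the separated molecules, by 8.9 kcal/mol.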